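What happens when this sulfine meets this vinyl ketone, and what barrier does the step have?

Start with the groups that sit on and next to the reacting atoms in `[CH2:1]=[S+:4][O-:2].O=C(c1ccco1)[CH:7]=[CH2:9]>>O=C(c1ccco1)[C@H:7]1[CH2:1][S:4][O:2][CH2:9]1`. The step drawn here, read from left to right, is a 1,3-dipolar cycloaddition of a sulfine (a thiocarbonyl oxide) to an alkene.

One molecule, `[CH2:1]=[S+:4][O-:2]`, is a chain of three heavy atoms with sulfur in the middle. C1 is a methylene carbon, doubly bonded to S4, and it bears two hydrogens and no other group. S4 is bonded to O2. As drawn, S4 carries the positive formal charge and O2 the negative one. The other molecule, `O=C(c1ccco1)[CH:7]=[CH2:9]`, has its alkene between C7 and C9. C9 is a terminal methylene carbon with two hydrogens. C7 bears one hydrogen and the ketone carbonyl group, and the carbon of that carbonyl also holds a furan ring, joined through the ring carbon next to the ring oxygen. The carbonyl group and the furan ring keep all their bonds in this step.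

Two bonds form between the molecules, each joining an end of the sulfur unit to an end of the alkene. C1 bonds to C7, the alkene carbon that holds the carbonyl group, giving the new bond C1-C7. O2 bonds to the terminal carbon C9, giving the new bond O2-C9. C1-S4 drops to a single bond, and C7-C9 drops to a single bond. What is new in the product, `O=C(c1ccco1)[C@@H:7]1[CH2:9][O:2][S:4][CH2:1]1`, is a five-membered ring of C7, C1, S4, O2 and C9, in which sulfur and oxygen are neighbours and neither carries a formal charge. C7 is now a stereocentre that bears the carbonyl group.

Electronic energies in the gas phase, barriers from the separated molecules; both levels on geometries from B3LYP-D3(BJ)/def2-SVP. 14.4 kcal/mol at M06-2X/def2-TZVP, 15.1 kcal/mol at ωB97M-V/def2-TZVP: this step's barrier moves by +0.7 kcal/mol between the two. Its class, 423 steps computed alike, has a median of +0.3 kcal/mol for that change, with eight of ten from -0.3 kcal/mol to +0.8 kcal/mol: this step lies inside that span. A small median move, +0.3 kcal/mol: on a next step of this class computed alike allow for 0.6 kcal/mol around the barrier at M06-2X/def2-TZVP with the median added: so near the sum came to the barrier at ωB97M-V/def2-TZVP in eight of ten or more of these steps. Tried on this step: 14.7 kcal/mol expected, 15.1 kcal/mol found at ωB97M-V/def2-TZVP: off by 0.4 kcal/mol, inside the allowance.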